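In `C[C:8](C)=[CH:3]N.N=[C:6]=[O:9]>>[H]/N=[C:6]1/[O:9][CH:3](N)[C:8]1(C)C`, which bonds among C3, C6, C8 and O9 have to be made, and which reduced from double to single?

The steps classed with this one are steps that start from two molecules, taken from a public data set and computed anew; they share one pattern of bonds with it: a carbon-carbon bond forms, a carbon-oxygen bond forms, a carbon-carbon double bond becomes a single bond and a carbon-oxygen double bond becomes a single bond. Of a structure only the changing bonds, and which of them have an atom in common, decide on membership; 10 non-hydrogen atoms is the largest member's size.

Two bonds have to be made, C8-C6 and C3-O9. C8-C3 drops to a single bond, and C6-O9 drops to a single bond. One molecule is an enamine, with C3 and C8 as its two alkene carbons. C3 carries an amino group and one hydrogen, and C8 carries two methyl groups and no hydrogen. The other molecule is isocyanic acid, in which C6 stands between O9 and a nitrogen that carries one hydrogen, with a double bond to each. O9 is a terminal oxygen with no further substituent. The new bond C8-C6 joins the methyl-bearing carbon of the enamine to the carbon of the acid, and the new bond C3-O9 joins the amine-bearing carbon to the oxygen. The product holds a new four-membered ring of C3, C8, C6 and O9. In it C8 is a quaternary carbon, C3 bears the amino group and one hydrogen, C6 bears an exocyclic double bond to the nitrogen, and O9 is a ring oxygen.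

One level throughout, B3LYP-D3(BJ)/def2-SVP, gas phase, geometries and harmonic frequencies included; in this class two molecules meet at the saddle point; each barrier is taken from the separated molecules. Zero-point energy is what a molecule's vibrations keep at absolute zero; a barrier takes in its change from starting point to saddle point. This step's barrier is 27.5 kcal/mol in electronic energy and 30.0 kcal/mol with zero-point energy: a correction of +2.5 kcal/mol. 181 of this class's steps give a median correction of +1.0 kcal/mol; their middle four fifths span +0.1 kcal/mol to +2.0 kcal/mol; the step told here lies over that range. To estimate a further step of this class, add 1.0 kcal/mol to its electronic barrier and expect to be within 1.0 kcal/mol, as for at least four in five counted steps. Here: 27.5 kcal/mol plus 1.0 kcal/mol makes 28.5 kcal/mol, against 30.0 kcal/mol computed: 1.5 kcal/mol apart, outside the margin.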